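`C[c:3]1c(=O)o[cH:5][cH:7][cH:9]1.FC(F)(F)[C:2]#[CH:1]`

What happens to the barrier of this cycloaddition when the group on C2 of the alkyne is changed from trifluoromethyl to methoxy?

Start with the drawing: `C[c:3]1c(=O)o[cH:5][cH:7][cH:9]1.FC(F)(F)[C:2]#[CH:1]>>C[C@:3]12C(=O)O[C@H:5]([CH:7]=[CH:9]1)[C:2](C(F)(F)F)=[CH:1]2`. The diene is `C[c:3]1[cH:9][cH:7][cH:5]oc1=O`. Its C3 bears the methyl group and is bonded to the lactone carbonyl carbon, and its C5 is bonded to the ring oxygen. The alkyne here is `[CH:1]#[C:2]C(F)(F)F`, where C1 carries a hydrogen and C2 carries the trifluoromethyl group. The second reaction uses `[CH:1]#[C:2]OC`, with the methoxy group on that same C2. Two bonds form, C3-C1 and C5-C2. The varied group sits directly on an atom that gains a bond.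

What might one expect from the drawings alone? The forecaster reasoned that the trifluoromethyl group would make C1 electrophilic. It thought C3 the nucleophilic end of the diene, and it judged that pairing well matched. For the methoxy group the forecaster reasoned that the polarization would be reversed. It expected C1 to prefer C5, and it argued that the path as drawn would put two oxygen-bearing carbons together in a mismatched approach. The forecaster concluded that the trifluoromethyl member would have the lower barrier, and it guessed a size for the gap.

For the energies that come next, energies are given in electronic energy at ωB97M-V/def2-TZVP//B3LYP-D3(BJ)/def2-SVP in the gas phase, unless something else is named, and a barrier is counted from the separated molecules. The blind forecast that the trifluoromethyl member would have the lower barrier holds: the barrier in electronic energy above the separated molecules at ωB97M-V/def2-TZVP//B3LYP-D3(BJ)/def2-SVP in the gas phase for the trifluoromethyl member, 18.5 kcal/mol, is lower than that for the methoxy member, 21.4 kcal/mol. As for the size of the gap, the blind forecast of 3.0 kcal/mol for the gap by which the trifluoromethyl member would lie below the other, both barriers taken in electronic energy above the separated molecules at ωB97M-V/def2-TZVP//B3LYP-D3(BJ)/def2-SVP in the gas phase, came out 0.1 kcal/mol too large, which counts as a hit. Going from one group to the other on C2, the barrier in electronic energy above the separated molecules at ωB97M-V/def2-TZVP//B3LYP-D3(BJ)/def2-SVP in the gas phase of the methoxy member lies 2.9 kcal/mol above that of the trifluoromethyl member.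

Now look inside each transition state. C2 carries the changed group. The bond to ask about there is C5-C2, with C3-C1 as its partner. For the progress of these bonds, bond orders are Wiberg bond orders in the IAO basis, at B3LYP-D3(BJ)/def2-SVP. How far have they come in each member? The two members are about the same in the mean share of their change in bond order that the two forming bonds have made, the share of its change in bond order that C3-C1 has made and the share of its change in bond order that C5-C2 has made, all at the transition state. Setting the two bonds against each other, C5-C2 and C3-C1 are about equally far along at the transition state of the trifluoromethyl member. How evenly do the two bonds change? The synchronicity at the transition state of the methoxy member, 0.88, is smaller than that at the transition state of the trifluoromethyl member, 0.95. Where does each transition state stand on its path? The transition state is early in both members. Where does each step end? The reaction energy in electronic energy between the separate, relaxed molecules of the two sides at ωB97M-V/def2-TZVP//B3LYP-D3(BJ)/def2-SVP in the gas phase for the methoxy member, -48.3 kcal/mol, is lower than that for the trifluoromethyl member, -45.0 kcal/mol. One further look at the two barriers closes the answer: the barrier in electronic energy above the separated molecules at B3LYP-D3(BJ)/def2-SVP in the gas phase for the methoxy member, 17.9 kcal/mol, is higher than that for the trifluoromethyl member, 14.4 kcal/mol.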